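In `N/[C:5](=[CH:3]\O)[NH:8][CH2:1][CH2:9]N>>N/[C:5]([C@@H:3](O)[CH2:9]N)=[NH+:8]/[CH2-:1]`, the new bond C9-C3 has to be made and the bond C1-C9 has to be broken. The bonds that change in this step: a carbon-carbon bond forms, a carbon-carbon bond breaks, a carbon-nitrogen single bond becomes a double bond and a carbon-carbon double bond becomes a single bond; the members of its class, steps that start from one molecule, drawn from a public data set and recomputed here, share this pattern. The class takes in which changing bonds share an atom and leaves out all else in a structure; in size the members go up to 9 non-hydrogen atoms. The reactant is an open chain of eight non-hydrogen atoms: four carbons, three nitrogens and one oxygen. At one end, a terminal amino group stands on the methylene carbon C9, which is joined to the methylene carbon C1. C1 is bonded to N8, which bears one hydrogen and links the chain to C5. C5 carries a second amino group and a double bond to C3, and C3 bears a hydroxyl group and one hydrogen. In the step, C9 parts from C1 with its amino group and attaches to C3, and C5-C3 drops to a single bond. In the product, C3 is a stereocentre bearing hydroxyl, hydrogen, C5 and the aminomethyl arm through C9. N8 is drawn with a formal positive charge and a double bond to C5. C1 is a terminal methylene carbon with a formal negative charge, bonded to N8 alone. Neither structure contains a ring, and each is neutral overall. Counted from the minimum at the reactant end of the path: electronic energies, gas phase, geometries from B3LYP-D3(BJ)/def2-SVP throughout. Between B3LYP-D3(BJ)/def2-SVP and ωB97M-V/def2-TZVP this step's barrier moves by +9.5 kcal/mol: from 69.3 kcal/mol to 78.8 kcal/mol. Among the 38 steps of its class computed alike the median move is +5.1 kcal/mol; between +2.8 kcal/mol and +7.4 kcal/mol lie eight of ten: this step lies over the upper end of that span. Take the barrier at B3LYP-D3(BJ)/def2-SVP of a next step computed alike and add the median of its class; the barrier at ωB97M-V/def2-TZVP should lie within 2.3 kcal/mol of that: in the class itself that held for eight of ten or more of the steps. Taken as it is, this step's barrier at B3LYP-D3(BJ)/def2-SVP misses the one at ωB97M-V/def2-TZVP by 9.5 kcal/mol; with the median added it reads 74.4 kcal/mol and misses by 4.4 kcal/mol: outside the allowance. This step is itself among the 38 steps counted.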